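The case is a sulfonamide on a piperidine ring: `CC[N:7](S(=O)(=O)c1ccc2ccccc2c1)[CH:3]1[CH2:2][CH2:5][NH:4][CH2:6][CH2:8]1`

From the naphthalene end, a sulfonyl group leads to N7, which also carries an ethyl group and is bonded to C3 of the ring. The ring runs from C3 through C2, C5, N4, C6 and C8 back to C3, and these atoms form the moving part.

The step is a piperidine ring leaving its chair. The chair is the one in which H4 on N4 is axial and N7 on C3 is equatorial. The source of geometries and energies is the neural network potential OrbMol v2.

The forecaster began from the saturated carbocycle, where leaving the chair drives torsions through an eclipsed, half-chair-like arrangement. N4 carried only a hydrogen and a lone pair, and the forecaster judged that the torsions about C5-N4 and N4-C6 were therefore softer, which trimmed both the barrier and the end. With H4 axial, the lone pair sat equatorial, and the forecaster took this orientation to be somewhat unfavourable in the gas phase, raising the reference and making the end look marginally lower. The sulfonamide was expected to stay pseudo-equatorial through the twist, sparing the ring a flagpole clash across C3 and N4, while its ethyl and naphthyl groups mostly followed. Shifting gauche contacts between the substituents of N7 and the atoms C2 and C8 seemed likely to add a little to the barrier. A weak contact between the sulfonyl oxygens and H4 or the lone pair appeared able to lower the boat-like end (a mistake in the case of the lone pair, which would repel the oxygens), yet it promised less help at the transition state, which was poorly placed for it. The forecaster settled on a barrier slightly below the carbocyclic value and an end lying moderately above the start.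

From the chair the ring goes over to a boat-like form. In the chair the ring's puckering amplitude is 0.55 Å, at the transition state 0.57 Å, in the boat-like form 0.76 Å. The total of the bond angles around N4 is about 330° in the chair, 333° at the transition state and about 335° in the boat-like form. Barriers are measured from the first minimum and given as gas-phase electronic energy, save where noted. The calculation gives an 11.5 kcal/mol barrier in electronic energy. Only one starting conformer was followed. For the barrier in electronic energy the guess was 9.8 kcal/mol, 1.7 kcal/mol too low. The step ends 6.9 kcal/mol above its start in electronic energy. The guess for end minus start in electronic energy, 4.6 kcal/mol, lay 2.3 kcal/mol too low. The step also carries a return barrier of 4.6 kcal/mol in electronic energy. The potential was trained to reproduce ωB97M-V/def2-TZVPD. With thermal terms added, the step has 11.4 kcal/mol as the free energy of activation at 298 K (low modes after Grimme), and in free energy at 298 K the end lies at 6.6 kcal/mol against the start. The step stops short of the other chair, which was not computed.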